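The groups on and next to the reacting atoms can be read straight off the structures of `CCC[C-:7]([CH:4]=[CH2:6])[N+:8]#[C:9]C>>CCC[C:7]1=[CH:4][CH2:6][C:9](C)=[N:8]1`. The step drawn here, read from left to right, is a 1,5-electrocyclisation of a C-vinyl nitrile ylide. In the reactant `[CH2:6]=[CH:4][C-:7](CCC)[N+:8]#[C:9]C`, C7 carries the formal negative charge and has three neighbours: the first carbon of a propyl chain, the vinyl carbon C4, and the nitrogen N8. C4 is the inner carbon of the vinyl group and bears one hydrogen, while C6 is the methylene end of that group and bears two. N8 carries the formal positive charge and has two neighbours, C7 and C9, with a triple bond to C9. C9 bears a methyl group beside that triple bond. The reacting atoms form an open chain of five, running C6, C4, C7, N8, C9, and the two ends of this chain, C6 and C9, are unbonded in the reactant. The propyl chain on C7 and the methyl group on C9 lie outside the chain, and none of their bonds changes. In the step, one new bond forms, C9-C6, and no bond breaks. C4-C6 drops to a single bond, and C7-C4 rises to a double bond. The triple bond at N8 becomes a double bond. The product `CCC[C:7]1=[CH:4][CH2:6][C:9](C)=[N:8]1` holds a new five-membered ring of four carbons and one nitrogen, and it carries no formal charge. In this ring C9 bears the methyl group and C7 the propyl chain, while C4 bears one hydrogen and C6 two. Geometries from B3LYP-D3(BJ)/def2-SVP; on them electronic energies in the gas phase, barriers from the reactant at its lowest located minimum. This step's barrier is 12.6 kcal/mol at B3LYP-D3(BJ)/def2-SVP and 12.2 kcal/mol at B3LYP-D3(BJ)/def2-TZVP: it moves by -0.4 kcal/mol. For that change the class's median is -0.7 kcal/mol over 65 steps computed alike; eight of ten lie between -1.2 kcal/mol and -0.5 kcal/mol; this step lies over the upper end of that span. What to allow for on a next step of this class computed alike: 0.5 kcal/mol around the barrier at B3LYP-D3(BJ)/def2-SVP with the class's median added, as in eight of ten or more of these steps. For this step the sum is 11.9 kcal/mol and the barrier at B3LYP-D3(BJ)/def2-TZVP 12.2 kcal/mol: 0.3 kcal/mol apart, within the allowance; the allowance is the longer of the span's two sides, so a step beyond the span's nearer end can still lie within the allowance; without the median added the miss is 0.4 kcal/mol; this step is one of the 65 steps counted.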